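How does `[H]/N=[C:1]1\[CH:8](/[C:5](N)=N\[H])[C:7]1(C)C>>[H]/N=[C:1](\[C:5](N)=N/[H])[CH:8]=[C:7](C)C` run along its path, and how high is its barrier?

In the reactant, C1, C7 and C8 make up a three-membered ring. C1 carries an exocyclic imine, C7 carries two methyl groups, and C8 carries one hydrogen and the amidine group, which is attached through its carbon C5. In the product, C1 keeps its imine and is bonded to C5 and C8, while C7, with its two methyl groups, is doubly bonded to C8. Reading across the arrow, C5-C1 forms, C5-C8 breaks, C1-C7 breaks, and C7-C8 gains double-bond character.

The forecaster pictured a shift of the amidine group from C8 to C1 coupled to the opening of the ring. It reasoned that a ring bond had to be largely broken before the new double bond could compensate, so the step should be costly. The forecaster expected the conjugation of the product to help the transition state. It expected the two methyl groups on C7 to stabilise positive character there as C1-C7 loosened. It reasoned that the imine nitrogen on C1 could absorb negative or radical character. The forecaster expected the nitrogen lone pairs to make the amidine group a good migrating group. The forecaster expected C5-C8 to change before C5-C1. The forecaster judged that the transition state would be central, with the new bond still largely unformed there. It reasoned that ring opening and migration would be distinct phases, so the path should run in two stages through its single transition state.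

In the calculation, energies are given in electronic energy at B3LYP-D3(BJ)/def2-SVP in the gas phase, unless something else is named, and a barrier is counted from the minimum at the reactant end of the path. By bond order is meant the Wiberg bond order in the IAO basis.

Start with C5 and its two partners, C1 and C8, and with the ring bond C1-C7: at 1% of the stretch of the path in which the bonds change the electronic energy at B3LYP-D3(BJ)/def2-SVP in the gas phase is 35.1 kcal/mol above the minimum at the reactant end of the path, with C5-C1 at 2.14 Å (bond order 0.06), C5-C8 at 1.60 Å (0.90), C1-C7 at 1.47 Å (0.95).

Where does the transition state lie? The transition state lies at 41% of the stretch of the path in which the bonds change. As to its position, the blind forecast that the transition state would be central holds: judged by how far the bond changes have come at the transition state, 48% on average (under 40% early, over 60% late), the transition state is central; the per cent of the stretch says where it lies on the way, which is another measure.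

How high is this saddle point? The calculation gives a barrier of 87.6 kcal/mol in electronic energy above the minimum at the reactant end of the path at ωB97M-V/def2-TZVP//B3LYP-D3(BJ)/def2-SVP in the gas phase. The path itself carries a barrier of 83.7 kcal/mol in electronic energy above the minimum at the reactant end of the path at B3LYP-D3(BJ)/def2-SVP in the gas phase. The blind forecast of 40.0 kcal/mol for the barrier in electronic energy above the minimum at the reactant end of the path at B3LYP-D3(BJ)/def2-SVP in the gas phase came out 43.7 kcal/mol too low.

Do the bonds change together or one after the other? Along the path C5-C1 changes before C1-C7. Along the path C1-C7 lags behind C5-C8. For the pair C5-C8 and C5-C1, the blind forecast that C5-C8 would change before C5-C1 along the path stays open: the calculation does not settle it. The forecast that the path would run in two stages does not hold: along the path the bonds change in one stage.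

Now C5-C1, C5-C8 and C1-C7 once more: at 100% of the stretch of the path in which the bonds change the electronic energy at B3LYP-D3(BJ)/def2-SVP in the gas phase is 30.3 kcal/mol above the minimum at the reactant end of the path, with C5-C1 at 1.52 Å (bond order 0.91), C5-C8 at 2.31 Å (0.02), C1-C7 at 2.24 Å (0.08).

The point at 100% of that stretch is not the path's end: its energy stands 51.0 kcal/mol above the minimum at the product end of the path. The step comes with a -20.7 kcal/mol reaction energy in electronic energy between the minima at the two ends of the path at B3LYP-D3(BJ)/def2-SVP in the gas phase.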